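I start with what the forecaster could see. It had the two drawn structures, the list of bonds that change, and the question. It had no energy, no length, no bond order.

The structures first. The reactant is `C/[C:7](O)=[N:8]\[NH:6][CH:1]=O`. C7 carries a methyl group and a hydroxyl group and is doubly bonded to N8. N8 is bonded to N6. N6 carries a hydrogen and the formyl carbon C1. The product is `C[C:7]1(O)[N:8]([CH:1]=O)[NH:6]1`. There C7, N8 and N6 make a three-membered ring, and the formyl group stands on N8. So I list the changes. N6-C7 forms. C1-N8 forms. N6-C1 breaks. C7-N8 drops to a single bond.

Now the forecaster's reasoning. It pictured the formyl carbon crossing from one nitrogen to the other as a bridging group. It reasoned that the freed nitrogen would swing in on C7 to close the ring. The forecaster judged every part of this costly. The double bond to N8 would have to be given up, and its conjugation with the hydroxyl lone pair would go with it. The small ring with two nitrogens should be poor in energy. The forecaster concluded that the reaction would be strongly uphill. It inferred that the barrier should be very high. It argued that a strongly uphill rearrangement should have a transition state like the product. The new bonds would then already be fairly short there, and the ring would be almost closed.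

Now the calculation. I go to the geometry of the saddle point, where the reacting atoms form a ring of four atoms. I take the ring-closing bond and find N6-C7 at 1.52 Å at the transition state. On that distance, the forecast of 1.80 Å for N6-C7 is 0.28 Å longer than the calculated value. Next the bond that receives the formyl carbon, and the optimised structure has C1-N8 at 1.77 Å. The forecast of 1.85 Å for C1-N8 is 0.08 Å longer than the calculated value and counts as a hit. The bond being given up is part of the same geometry, with N6-C1 at 1.55 Å.

Next question: how high is the climb? I fix the convention: the level is ωB97M-V/def2-TZVP//B3LYP-D3(BJ)/def2-SVP in the gas phase and the energies are given in electronic energy, unless something else is named; a barrier is counted from the minimum at the reactant end of the path. The calculation gives a barrier of 67.8 kcal/mol in electronic energy above the minimum at the reactant end of the path at ωB97M-V/def2-TZVP//B3LYP-D3(BJ)/def2-SVP in the gas phase. For the height, then, the blind forecast of 68.0 kcal/mol for the barrier in electronic energy above the minimum at the reactant end of the path at ωB97M-V/def2-TZVP//B3LYP-D3(BJ)/def2-SVP in the gas phase lies 0.2 kcal/mol over the calculated value and counts as a hit. The other end of the path comes with a 26.6 kcal/mol reaction energy in electronic energy between the minima at the two ends of the path at ωB97M-V/def2-TZVP//B3LYP-D3(BJ)/def2-SVP in the gas phase.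

Last question: how far have the bonds come at the saddle point? One note on the measure: the bond orders are of Wiberg's kind, in the IAO basis and the charges are IAO charges, at B3LYP-D3(BJ)/def2-SVP. I take the bonds one at a time. N6-C7 stands at 85% of its change in bond order at the transition state. C1-N8 stands at 44% of its change in bond order. N6-C1 stands at 41% of its change in bond order. On average the three forming and breaking bonds stand at 57% of their change in bond order. That brings me to where the saddle point lies on the path: the blind forecast that the transition state would be late does not hold: this is a central transition state.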